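In the step `CC(C)C[N+:9]([BH-:4](C)C)=[CH2:1]>>CC(C)C[N:9]([B:4](C)C)[CH3:1]`, the boron atom B4 carries two methyl groups and the hydrogen H4, and it is bonded to N9. N9 bears an isobutyl group and stands in a double bond to the methylene end C1; as drawn, N9 has a formal plus charge and B4 a formal minus charge. Comparing the two sides, H4-C1 forms, B4-H4 breaks, and C1-N9 drops to a single bond. The step drawn here, read from left to right, is a hydride shift from boron to carbon in the Lewis adduct of a borane and an imine. The step starts from the Lewis adduct of the borane and the imine, and the B-N bond stays; the saddle point and the path are computed here for that adduct alone, in the gas phase. How high is the saddle point between these two ends, and what number does it take when the kind of energy or the starting point of the count is changed? The setting, unless another is named: electronic energy, ωB97M-V/def2-TZVP//B3LYP-D3(BJ)/def2-SVP, the gas phase, with a barrier measured from the reactant at its lowest located minimum. The calculation finds a 27.3 kcal/mol barrier in electronic energy above the reactant at its lowest located minimum at ωB97M-V/def2-TZVP//B3LYP-D3(BJ)/def2-SVP in the gas phase. The next kind of energy includes the zero-point term. With that term, the saddle point stands at a 25.7 kcal/mol barrier in electronic energy with zero-point energy above the reactant at its lowest located minimum at ωB97M-V/def2-TZVP//B3LYP-D3(BJ)/def2-SVP in the gas phase. Enthalpy comes next, with a 25.6 kcal/mol barrier in enthalpy above the reactant at its lowest located minimum at ωB97M-V/def2-TZVP//B3LYP-D3(BJ)/def2-SVP in the gas phase. The harmonic treatment of free energy places the saddle point at a 25.9 kcal/mol barrier in free energy (harmonic, 1 atm) above the reactant at its lowest located minimum at ωB97M-V/def2-TZVP//B3LYP-D3(BJ)/def2-SVP in the gas phase. Going from electronic energy to free energy (harmonic, 1 atm) at B3LYP-D3(BJ)/def2-SVP in the gas phase lowers the barrier, counted from the reactant at its lowest located minimum, by 1.4 kcal/mol. Treating the low modes after Grimme yields a 25.8 kcal/mol barrier in free energy (low modes after Grimme, 1 atm) above the reactant at its lowest located minimum at ωB97M-V/def2-TZVP//B3LYP-D3(BJ)/def2-SVP in the gas phase. The standard state names the reference pressure or concentration at which every species is taken, and for a dissolved species that reference is a fixed concentration. On the molar standard state, the harmonic free energy comes to a 25.9 kcal/mol barrier in free energy (harmonic, 1 M) above the reactant at its lowest located minimum at ωB97M-V/def2-TZVP//B3LYP-D3(BJ)/def2-SVP in the gas phase. The Grimme treatment on that same standard state comes to a 25.8 kcal/mol barrier in free energy (low modes after Grimme, 1 M) above the reactant at its lowest located minimum at ωB97M-V/def2-TZVP//B3LYP-D3(BJ)/def2-SVP in the gas phase. From where is the barrier counted? The path of this step begins at a minimum of its own. Back in electronic energy, the count from that end of the path arrives at a 25.5 kcal/mol barrier in electronic energy above the minimum at the reactant end of the path at ωB97M-V/def2-TZVP//B3LYP-D3(BJ)/def2-SVP in the gas phase. Where does the step lead? The step has a reaction energy of -36.6 kcal/mol in electronic energy between the minima at the two ends of the path at ωB97M-V/def2-TZVP//B3LYP-D3(BJ)/def2-SVP in the gas phase. It also has a reaction energy of -36.8 kcal/mol in electronic energy between the minima at the two ends of the path at B3LYP-D3(BJ)/def2-SVP in the gas phase.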